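Notes on one step, structures first, with the groups on and next to the reacting atoms read off as drawn: `[H]/[N:7]=[C:4](\N)[C:5]1(O)N[C:3]1(C)[OH:9]>>C[C:3](N[C:5](O)=[C:4](N)[NH2:7])=[O:9]`. By its class are meant the steps of two public data sets, computed anew, that share its pattern of bonds formed, broken and changed in order between the same elements.

The reactant `[H]/[N:7]=[C:4](\N)[C:5]1(O)N[C:3]1(C)[OH:9]` is built on a three-membered ring, an aziridine, made of C3, C5 and a ring nitrogen that carries one hydrogen. C3 also carries a methyl group and a hydroxyl group, which is O9 with H9 on it. C5 carries a second hydroxyl group and C4. C4 is the central carbon of an amidine unit: an amino group on a single bond and the imine nitrogen N7 on a double bond, with one hydrogen on N7. Read along the atoms, O9 sits on C3, C3 on C5, C5 on C4 and C4 on N7, a chain of five atoms with O9 and N7 at its ends. Neither species carries a formal charge.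

Now the bonds. O9-H9 breaks and N7-H9 forms. C5-C3, the ring bond between the two carbons with hydroxyl groups, breaks, and the three-membered ring opens. C3-O9 rises to a double bond. C5-C4 rises to a double bond. C4-N7 drops to a single bond. At the saddle point the reacting atoms form a ring of six atoms: O9, H9, N7, C4, C5 and C3.

The product `C[C:3](=[O:9])N[C:5](O)=[C:4](N)[NH2:7]` has no ring. New in it are an amide, with C3 as its carbonyl carbon, and a carbon-carbon double bond between C5 and C4. C5 now bears its hydroxyl group and the amide nitrogen, and C4 bears two amino groups, one of them N7 with two hydrogens.

Geometries from B3LYP-D3(BJ)/def2-SVP; on them electronic energies in the gas phase, barriers from the minimum at the reactant end of the path. This step's barrier is 14.0 kcal/mol at M06-2X/def2-TZVP and 14.3 kcal/mol at ωB97M-V/def2-TZVP: it moves by +0.3 kcal/mol. In its class, 31 steps computed alike, the same change comes to +0.5 kcal/mol in the median and to between -0.1 kcal/mol and +1.4 kcal/mol in eight of ten: this step lies inside that span. Between M06-2X/def2-TZVP and ωB97M-V/def2-TZVP the class's median move is small, +0.5 kcal/mol: on a next step of this class computed alike it is the allowance that counts: 0.9 kcal/mol around the barrier at M06-2X/def2-TZVP with the median added, as in eight of ten or more of these steps. On this step itself 14.0 kcal/mol with the median added gives 14.5 kcal/mol, 0.2 kcal/mol from the 14.3 kcal/mol at ωB97M-V/def2-TZVP: within that allowance; with nothing added the two barriers lie 0.3 kcal/mol apart; this step is one of the 31 steps counted.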